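In `CC[S:7]([CH2:2][CH3:1])=[N:4]C(=O)COC(C)=O>>[CH2:1]=[CH2:2].CC[S:7][NH:4]C(=O)COC(C)=O`, H1-N4 has to be made, and H1-C1 and C2-S7 have to be broken.

As drawn, from left to right, this step is a syn elimination of a sulfilimine over five centres, the nitrogen taking the beta hydrogen, giving an alkene and a sulfenamide.

What is the reactant? It is a sulfilimine whose sulfur, S7, carries two ethyl groups and is drawn with a double bond to N4. C2 is the methylene carbon of one of these ethyl groups, joined directly to S7, and C1 is the methyl carbon at its end, bearing H1.

What sits on the nitrogen? N4 carries an acyl group and, in the reactant, no hydrogen. The carbonyl carbon of that acyl group is joined to a methylene carbon, and this methylene carbon bears an acetoxy group.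

What comes out? C1-C2 rises to a double bond, and these two carbons leave as ethene. In the sulfenamide, S7 bears the other ethyl group and a single bond to N4, while N4 bears the former H1 and the acyl group.

Barriers from the reactant at its lowest located minimum, in electronic energy, in the gas phase, on geometries optimised at B3LYP-D3(BJ)/def2-SVP.

At B3LYP/def2-SVP this step's barrier is 25.6 kcal/mol, at B3LYP-D3(BJ)/def2-SVP 25.3 kcal/mol: a move by -0.3 kcal/mol.

In its class 95 steps are computed alike, median move 0.0 kcal/mol; the middle eight tenths reach from -0.8 kcal/mol to +0.8 kcal/mol: this step lies inside that span.

At 0.0 kcal/mol the class's median move adds little, so the allowance matters most; what carries over to a next step computed alike is the barrier at B3LYP/def2-SVP plus the class's median, with an allowance of 0.8 kcal/mol, as an estimate of the barrier at B3LYP-D3(BJ)/def2-SVP: of the steps counted, eight of ten or more bear that out.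

Taken as it is, this step's barrier at B3LYP/def2-SVP misses the one at B3LYP-D3(BJ)/def2-SVP by 0.3 kcal/mol; once the median is added the distance is 0.3 kcal/mol (the sum: 25.6 kcal/mol): within the allowance.

This step is itself among the 95 steps counted. On the same geometries the more reliable ωB97M-V/def2-TZVP gives this step a barrier of 36.5 kcal/mol.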